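`CC(C)(C)[C@@:6]1(C)[CH:2]=[CH:4][CH2:9][S:8]1(=O)=O`

The bonds to reckon with are C6-S8 and C9-S8, both at the sulfur atom S8, in the reaction `CC(C)(C)[C@@:6]1(C)[CH:2]=[CH:4][CH2:9][S:8]1(=O)=O>>CC(C)(C)/[C:6](C)=[CH:2]/[CH:4]=[CH2:9].O=[S:8]=O`. As drawn, from left to right, this step is a cheletropic loss of sulfur dioxide from a 3-sulfolene to a diene. The reactant is a single molecule, a five-membered cyclic sulfone with one carbon-carbon double bond in its ring. The ring runs C6, C2, C4, C9 and S8, and the double bond lies between C2 and C4. S8 carries two oxo oxygens. C6 is a quaternary stereocentre bearing a methyl group and a tert-butyl group, and C9 is a methylene carbon. The product side holds two molecules. One is sulfur dioxide, made up of S8 and its two oxygens, with S8 bonded to no carbon. The other is an open-chain diene built on the chain C6, C2, C4, C9. C6-S8 breaks and C9-S8 breaks. No bond forms between atoms that are unbonded in the reactant. C6-C2 rises to a double bond, C4-C9 rises to a double bond, and C2-C4 drops to a single bond. C9 ends as the terminal methylene carbon of the diene. C6 is a stereocentre no longer, and the double bond C6-C2 is drawn with the tert-butyl group and C4 on opposite sides. The class is one in which one molecule becomes two; everything here is at B3LYP-D3(BJ)/def2-SVP in the gas phase, the geometries and harmonic frequencies too; for both reaction energies the reactant side's energy is taken off the product side's: a difference between the separate, relaxed molecules of the two sides; 298.15 K, every species an ideal gas at 1 atm. This step has an electronic reaction energy of 9.7 kcal/mol; in free energy it stands at -8.3 kcal/mol: a correction of -18.0 kcal/mol. One molecule ends as two, so vibration has turned into free motion: the entropy term alone comes to -15.6 kcal/mol; the remaining -2.4 kcal/mol of the correction comes from zero-point energy and thermal enthalpy. Taking every class together, over 8,144 computed steps in which one molecule becomes two, none larger than 24 non-hydrogen atoms, the median of the corrections is -15.1 kcal/mol and four in five fall between -17.1 kcal/mol and -13.3 kcal/mol; where no class is known, take 15.1 kcal/mol off the electronic reaction energy and keep a margin of 2.0 kcal/mol. That margin comes from the steps counted, most of which lose a small molecule, and does not hold for every class: many steps that split a molecule take off about 18 kcal/mol. In this one class 493 steps are counted: median correction -16.5 kcal/mol, four fifths of them between -17.4 kcal/mol and -15.9 kcal/mol; this step lies under that range. The reaction energy in free energy of a further step of this class is estimated by its electronic reaction energy less 16.5 kcal/mol, the margin being 0.9 kcal/mol, as far as that range reaches from the median; it is the correction's spread that the margin measures: how accurate the reaction energy is at this level is another matter. On this step the coarser rule gives -5.4 kcal/mol against -8.3 kcal/mol computed: 2.9 kcal/mol apart, outside the coarser rule's margin of 2.0 kcal/mol. Worked with the class's median, 9.7 kcal/mol less 16.5 kcal/mol comes to -6.8 kcal/mol, 1.5 kcal/mol from the computed -8.3 kcal/mol, outside the class's margin of 0.9 kcal/mol; of the two the class's rule lands nearer.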